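`CO[C@:7]12[CH:5]=[CH:3][C@H:8]([C:9](=O)[O:6]1)[C:4](C(F)(F)F)=[CH:11]2>>CO[c:7]1[cH:5][cH:3][cH:8][c:4](C(F)(F)F)[cH:11]1.O=[C:9]=[O:6]`

`CO[C@@:7]12[CH:5]=[CH:3][C@@H:8]([C:9](=O)[O:6]1)[C:4](SC)=[CH:11]2>>CO[c:7]1[cH:5][cH:3][cH:8][c:4](SC)[cH:11]1.O=[C:9]=[O:6]`

One class holds both reactions shown: taken from left to right as drawn, either one is a retro-Diels-Alder loss of carbon dioxide from the bicyclic adduct of a 2-pyrone and an alkyne.

The two members differ at one position: C4 bears a trifluoromethyl group in the trifluoromethyl member and a methylthio group in the methylthio member. On the left-hand side of each reaction stands one bicyclic molecule, with C7, which bears a methoxy group, and C8 as its bridgeheads. Three two-atom bridges join these atoms: C5 and C3, linked by a double bond; C11 and C4, linked by a double bond; and O6 and C9, an ester bridge in which C9 also carries a carbonyl oxygen. On the right-hand side stand two molecules: a benzene ring bearing the methoxy group and the changed group, and carbon dioxide. In both reactions C8-C9 and C7-O6 are gone on the right-hand side. C9 and O6 belong there to carbon dioxide, in which O6-C9 is a double bond. C7, C5, C3, C8, C4 and C11 form the benzene ring: C8-C3, C8-C4, C5-C7 and C7-C11, drawn as single bonds on the left-hand side, and C3-C5 and C4-C11, drawn as double bonds there, are bonds of that ring on the right-hand side. The changed group sits on C4 on both sides. On the left-hand side C4 is bonded to C8, one end of C8-C9, and to C11, which is bonded to C7, one end of C7-O6. The group therefore stands next to an atom of a broken bond, on neither end of one. On the right-hand side C11 lies between C4 and the methoxy-bearing C7.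

One definition serves both members: right-hand side less left-hand side, taken between the separate, relaxed molecules of the two sides; what is compared throughout is the reaction energy at B3LYP-D3(BJ)/def2-SVP in the gas phase; lower means further towards the negative; at 1.0 kcal/mol or less apart, two reaction energies are too close to call; the four numbers rest on the structures optimised at B3LYP-D3(BJ)/def2-SVP, on which the harmonic frequencies are computed at the same level; free energy is meant at 298.15 K, with each molecule as an ideal gas at 1 atm; where one molecule becomes two, vibration is traded for the free motion of a further molecule, and the entropy so gained puts the reaction energy in free energy below the electronic one.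

The trifluoromethyl member has a reaction energy of -47.6 kcal/mol in electronic energy, the methylthio member one of -43.9 kcal/mol: a difference of 3.7 kcal/mol, and the trifluoromethyl member lies lower.

In free energy the reaction energy of the trifluoromethyl member is -60.8 kcal/mol and that of the methylthio member -56.8 kcal/mol: the trifluoromethyl member is lower in reaction energy by 4.0 kcal/mol.

On paper, the methylthio member's reaction forwards and the trifluoromethyl member's backwards add up to an exchange, whose energy is the methylthio member's reaction energy less the trifluoromethyl member's.

As the kind of energy changes, the trifluoromethyl member's reaction energy shifts by -13.2 kcal/mol, the methylthio member's by -12.9 kcal/mol: the difference goes from +3.7 kcal/mol to +4.0 kcal/mol, a change of 0.3 kcal/mol.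

From 245 reactions of this class 326 pairs were formed and counted: the median shift of a reaction energy is 13.4 kcal/mol in size, the median change of a difference 0.4 kcal/mol; eight in ten differences change by 0.8 kcal/mol or less; ranking is possible in electronic energy for 247 pairs: in free energy the ranking comes out the same in 213, opposite in none, too close to call in 34; this pair was itself counted.

If the pair is a new one of this class, the difference in free energy can be put equal to the one in electronic energy, a rule that is off by 0.8 kcal/mol or less eight times out of ten; in 213 of the 247 ranked pairs the lower member stays the same; for a single reaction energy the median shift is 13.4 kcal/mol, two times the difference's 0.4 kcal/mol or more; the counts compare one setting with the other and give no verdict on the harmonic treatment.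

In this pair the difference changes by 0.3 kcal/mol, within the rule's 0.8 kcal/mol; in electronic energy as in free energy, the lower reaction energy belongs to the trifluoromethyl member.

How often such an estimate holds was counted on some computed cases of the class; for further cases it may hold less often.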